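`[CH2:3]=[S+:7][O-:5].C/[CH:6]=[CH:8]\C(F)(F)F`

Draw the two alkenes side by side and start at the double bond. Each has a methyl group on C6. The group on C8 is what varies: trifluoromethyl in `C/[CH:6]=[CH:8]\C(F)(F)F` and 3-cyanophenyl in `C/[CH:6]=[CH:8]\c1cccc(C#N)c1`. Both alkenes meet the same partner, `[CH2:3]=[S+:7][O-:5]`. Its carbon C3 bonds to C8 and its oxygen O5 bonds to C6, closing a five-membered ring that also holds S7. C3-C8 forms, O5-C6 forms, and C3-S7 and C8-C6 each drop to a single bond. The varied group therefore sits directly on an atom that gains a bond.

The forecaster reasoned that an aryl group on C8 would extend the pi system of the alkene and strengthen its contact with the partner. It thought that the meta cyano group would sharpen this effect. It reasoned that developing character on C8 would spread into the aryl ring. The forecaster expected the trifluoromethyl group to withdraw electrons by induction alone. It judged that this alkene would be a poorer pi partner. The forecaster concluded that the 3-cyanophenyl member would have the lower barrier, and it guessed a size for the gap.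

What follows is electronic energy at ωB97M-V/def2-TZVP on geometries from B3LYP-D3(BJ)/def2-SVP in the gas phase wherever nothing else is named, with each barrier counted from the separated molecules. On the order of the two members, the blind forecast that the 3-cyanophenyl member would have the lower barrier does not hold: the barrier in electronic energy above the separated molecules at ωB97M-V/def2-TZVP//B3LYP-D3(BJ)/def2-SVP in the gas phase for the 3-cyanophenyl member, 19.7 kcal/mol, is higher than that for the trifluoromethyl member, 17.8 kcal/mol. The blind forecast of 3.0 kcal/mol for the gap by which the 3-cyanophenyl member would lie below the other, both barriers taken in electronic energy above the separated molecules at ωB97M-V/def2-TZVP//B3LYP-D3(BJ)/def2-SVP in the gas phase, came out 4.9 kcal/mol too large. In the calculation, the barrier in electronic energy above the separated molecules at ωB97M-V/def2-TZVP//B3LYP-D3(BJ)/def2-SVP in the gas phase of the 3-cyanophenyl member lies 1.9 kcal/mol above that of the trifluoromethyl member.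

Now for the transition states themselves, both endo, with the reacting atoms in a ring of five. Charges are IAO charges and bond orders are Wiberg bond orders in the IAO basis, at B3LYP-D3(BJ)/def2-SVP. As for their place on the path, the transition state is early in both members. The group stands on C8. The bond to ask about now is C3-C8, and then O5-C6. The two members are about the same in the share of its change in bond order that C3-C8 has made, the share of its change in bond order that O5-C6 has made, the charge on C3, the charge on O5 and the charge on C6, all at the transition state. Looking at the two forming bonds, C3-C8 and O5-C6 are about equally far along at the transition state of the 3-cyanophenyl member. That leaves the carbon that carries the group, and there the charge on C8 at the transition state of the trifluoromethyl member, -0.23 e, is more negative than that at the transition state of the 3-cyanophenyl member, -0.17 e.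

Turning to the products, the reaction energy in electronic energy between the separate, relaxed molecules of the two sides at ωB97M-V/def2-TZVP//B3LYP-D3(BJ)/def2-SVP in the gas phase for the trifluoromethyl member, -38.5 kcal/mol, and that for the 3-cyanophenyl member, -38.2 kcal/mol, are about the same. For a second look at the two barriers, the barrier in electronic energy above the separated molecules at B3LYP-D3(BJ)/def2-SVP in the gas phase for the 3-cyanophenyl member, 8.5 kcal/mol, is higher than that for the trifluoromethyl member, 6.5 kcal/mol.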